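As drawn, the reactant is a formamide with a hydroxymethyl group on its nitrogen, and the reaction reads `O[CH2:7][NH:5][CH:8]=[O:6]>>[H]/[N:5]=[CH:8]/[O:6][CH2:7]O`. The bonds that change in this step: a carbon-oxygen bond forms, a carbon-nitrogen bond breaks, a carbon-nitrogen single bond becomes a double bond and a carbon-oxygen double bond becomes a single bond; the members of its class, steps that start from one molecule, drawn from two public data sets and recomputed here, share this pattern. Of a structure only the changing bonds, and which of them have an atom in common, decide on membership; 10 non-hydrogen atoms is the largest member's size.

In the reactant, N5 is a secondary amide nitrogen: it carries one hydrogen and stands between C7 and C8. C7 is the methylene carbon of the hydroxymethyl group, with two hydrogens and a hydroxyl oxygen beside its bond to N5. C8 is the formyl carbon; it carries one hydrogen and the double bond to O6, and O6 is a terminal carbonyl oxygen with no further substituent. The atoms N5, C8 and O6 make up one amide unit, with C7 attached at its nitrogen end. In this step C7-N5 breaks and C7-O6 forms, C8-N5 rises to a double bond, and C8-O6 drops to a single bond. At the saddle point C7, N5, C8 and O6 form a ring of four atoms. The product is an imidate: O6 now bridges C8 and C7, C7 bears two oxygens, and N5, with its one hydrogen, is the nitrogen of a new double bond to C8.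

The geometries come from B3LYP-D3(BJ)/def2-SVP; the barriers, electronic energies in the gas phase, count from the minimum at the reactant end of the path. At B3LYP/def2-SVP this step's barrier is 62.3 kcal/mol, at B3LYP-D3(BJ)/def2-SVP 62.2 kcal/mol: a move by -0.1 kcal/mol. Over 122 steps of the class, computed alike, that change has a median of +0.3 kcal/mol; its middle eight tenths run from -0.5 kcal/mol to +1.0 kcal/mol: this step lies inside that span. In the median the class hardly moves, by +0.3 kcal/mol: what matters is the allowance; for a next step of this class computed alike, add the class's median to its barrier at B3LYP/def2-SVP and allow 0.8 kcal/mol either way for the barrier at B3LYP-D3(BJ)/def2-SVP: eight of ten or more of the counted steps lay inside. If nothing is added, this step's barrier at B3LYP/def2-SVP is 0.1 kcal/mol off the one at B3LYP-D3(BJ)/def2-SVP; with the median added the sum reads 62.6 kcal/mol and misses by 0.4 kcal/mol: within the allowance; here the barrier at B3LYP/def2-SVP taken as it is lies nearer than the sum. This step is one of the 122 steps counted.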